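`O=[C:8]=[C:2](Cl)Cl.CC(C)(C)OC[C:1]#[CH:5]`

On one side stands a ketene whose C2 carries two chlorine atoms and whose C8 bears the carbonyl oxygen. On the other stands a terminal alkyne with a hydrogen on C5 and, on C1, a methylene group tied through an ether oxygen to a tert-butyl group. The reaction as drawn is `O=[C:8]=[C:2](Cl)Cl.CC(C)(C)OC[C:1]#[CH:5]>>CC(C)(C)OC[C:1]1=[CH:5][C:2](Cl)(Cl)[C:8]1=O`. As drawn, from left to right, this step is a [2+2] cycloaddition of a ketene with an alkyne to a cyclobutenone. C2-C5 and C8-C1 are the two new bonds. C2-C8 drops to a single bond, and the triple bond C1-C5 remains as a double bond. The product as drawn holds a four-membered ring.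

How high is the barrier of this step, and how does its value depend on the kind of energy and on the point from which it is counted? The level is ωB97M-V/def2-TZVP//B3LYP-D3(BJ)/def2-SVP in the gas phase, the energies are given in electronic energy and a barrier is counted from the separated molecules, unless something else is named. For this saddle point the calculation gives a barrier that comes to 16.7 kcal/mol above the separated molecules, in electronic energy at ωB97M-V/def2-TZVP//B3LYP-D3(BJ)/def2-SVP in the gas phase. With zero-point energy included, the computed value is a barrier that comes to 16.9 kcal/mol above the separated molecules, in electronic energy with zero-point energy at ωB97M-V/def2-TZVP//B3LYP-D3(BJ)/def2-SVP in the gas phase. Enthalpy gives a barrier that comes to 16.6 kcal/mol above the separated molecules, in enthalpy at ωB97M-V/def2-TZVP//B3LYP-D3(BJ)/def2-SVP in the gas phase. The next kind of energy is free energy, with a barrier that comes to 29.5 kcal/mol above the separated molecules, in free energy (harmonic, 1 atm) at ωB97M-V/def2-TZVP//B3LYP-D3(BJ)/def2-SVP in the gas phase. The treatment of the low modes then brings a barrier that comes to 30.5 kcal/mol above the separated molecules, in free energy (low modes after Grimme, 1 atm) at ωB97M-V/def2-TZVP//B3LYP-D3(BJ)/def2-SVP in the gas phase. The standard state fixes the concentration of each dissolved species at which its free energy is quoted. On that footing the computed result is a barrier that comes to 28.6 kcal/mol above the separated molecules, in free energy (low modes after Grimme, 1 M) at ωB97M-V/def2-TZVP//B3LYP-D3(BJ)/def2-SVP in the gas phase. The harmonic treatment on the same footing gives a barrier that comes to 27.6 kcal/mol above the separated molecules, in free energy (harmonic, 1 M) at ωB97M-V/def2-TZVP//B3LYP-D3(BJ)/def2-SVP in the gas phase.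

From where is the barrier counted? For a second starting point the calculation arrives at a barrier that comes to 20.4 kcal/mol above the complex of the two partners, in electronic energy at ωB97M-V/def2-TZVP//B3LYP-D3(BJ)/def2-SVP in the gas phase. In free energy the same starting point gives a barrier that comes to 22.4 kcal/mol above the complex of the two partners, in free energy (low modes after Grimme, 1 M) at ωB97M-V/def2-TZVP//B3LYP-D3(BJ)/def2-SVP in the gas phase. Counted from the complex of the two partners the barrier in electronic energy at B3LYP-D3(BJ)/def2-SVP in the gas phase is 6.1 kcal/mol higher than counted from the separated molecules. The depth of the complex is no sharp number here: in a double-zeta basis close partners borrow each other's basis functions, and that lowers both the complex and the transition state by a few kcal/mol against the separated molecules.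

Where does the step lead? The path has a -53.5 kcal/mol reaction energy between the minima at the two ends of the path, in electronic energy at B3LYP-D3(BJ)/def2-SVP in the gas phase. The step shows a -53.5 kcal/mol reaction energy between the minima at the two ends of the path, in electronic energy at ωB97M-V/def2-TZVP//B3LYP-D3(BJ)/def2-SVP in the gas phase.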